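We begin with the rings: a coumarin, its benzene ring carrying a methyl group and a hydroxy group and its lactone ring a butyl chain, joined by a single bond to a pyrimidine ring fused to a tetrazole. Here is the molecule on our board: `C(CC)Cc1cc(oc2c1[cH:7][c:4]([c:8](c2C)[OH:2])-[c:3]1[n:10]2c(nc[cH:9]1)nn[n:1]2)=O`. We read the moving part as C4-C3, the bond that ties these ring systems together. The motion is the passage of two joined aromatic rings through one plane. Next to the axis, C7 bears a hydrogen, C8 bears a hydroxy group, C9 bears a hydrogen and N10 belongs to a fused ring. Behind both energies and geometries stands OrbMol v2, which is a neural network potential.

The forecaster looked at the bay around N1 and reasoned that the start had the hydroxyl on the N10 side, donating a hydrogen bond to N1, with the neighbouring methyl pushing that hydrogen toward the aryl group. The forecaster still ruled out a fully flat start, judging that oxygen pressed on the bay and H7 on H9, and settled on a moderate twist that kept some conjugation. The flat form in question was the other one, with C8 facing C9, and the forecaster reasoned that reaching it meant breaking the hydrogen bond and crossing the perpendicular geometry, where conjugation was lost. At that flat point the forecaster pictured the hydroxyl oxygen pressing against H9 while H7 gained a mild attractive contact with N1. The forecaster allowed some relief from the hydroxyl swinging toward the methyl and from the ring angles splaying. With just the hydroxy-bearing carbon as a real obstacle beside the axis, the forecaster added a steric cost to the price of the lost hydrogen bond and arrived at a barrier of moderate height.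

Now we put the calculation on the board. The potential approximates ωB97M-V/def2-TZVPD. We follow the turn from the start to the end. Barriers count from the first minimum, in gas-phase electronic energy. We read off a barrier of 3.2 kcal/mol. One initial conformer underlies the barrier. The end lies at 0.7 kcal/mol against the start, which counts as level. For the barrier the guess was 7.0 kcal/mol, 3.8 kcal/mol too high.

Next we look at the geometry along the path. At the transition state C8 faces C9 and C7 faces N10, and the torsion C8-C4-C3-N10 measures 179° at the transition state. Before the turn the twist about C4-C3 is about 40°, at the saddle point 1°, after the turn about 40°. For the twist at the start the guess was 45°, about 5° too wide. C4-C3 moves from 1.47 Å before the turn to 1.48 Å at the transition state and to 1.47 Å after the turn. The angle C4-C3-N10 moves from 119° through 121° at the transition state to 120°. Where C8 passes C9, the nearest approach is O2···H9 at 2.02 Å. On the edge where C7 faces N10, the closest contact at the saddle point is H7···N1 at 2.00 Å. The passage with C8 facing N10 was not computed.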